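What barrier, what lengths for the breaking bonds and what kind of transition state does the calculation give for the step `CC(=O)O[C:11]1=[CH:1][C@H:3]2[CH2:4][CH2:10][C@@H:5]1[C:2](C#N)=[C:6]2C#N>>CC(=O)O[c:11]1[cH:1][cH:3][c:6](C#N)[c:2](C#N)[cH:5]1.[CH2:4]=[CH2:10]`?

The forecaster pictured the six ring carbons becoming a benzene ring and judged that gain to be the driving force. As drawn, from left to right, this step is a retro-Diels-Alder loss of an alkene from a bicyclooctadiene to an arene.

The drawn reactant has two bridgeheads, C3 and C5, and a saturated two-carbon bridge of C4 and C10 runs between them. The bonds C3-C4 and C5-C10 break, and C4-C10 rises to a double bond in the ethylene that leaves. Six carbons stay behind in the ring: C1, C2, C3, C5, C6 and C11. C2 and C6 each bear a cyano group, and C11 bears the ester group. C3 is bonded to C1 and C6, and C5 is bonded to C2 and C11.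

The forecaster reasoned that the two cyano groups should conjugate with the growing ring system and stabilise the transition state. It expected them and the gain of the ring to lower the barrier noticeably below that of an unsubstituted bicyclooctadiene. The forecaster judged the ester group to be a weaker and mixed influence. The forecaster argued that C5 stood between the cyano-bearing C2 and the acetoxy-bearing C11. It argued that C3 stood between the cyano-bearing C6 and the unsubstituted C1. From this it expected mild asynchrony, with C5-C10 somewhat further along than C3-C4. Both bonds should be well stretched at the saddle point. The forecaster judged that the transition state would sit roughly midway between the two ends and would be central.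

Now the calculation. The path runs in one stage, and the saddle point on it has a single imaginary frequency of 522i cm-1. In that mode, C3-C4 makes up 50% of the stretching of the two breaking bonds in the imaginary mode, and C5-C10 makes up 50% of the stretching of the two breaking bonds in the imaginary mode.

How high is the climb to this point? Energies are given in electronic energy at ωB97M-V/def2-TZVP//B3LYP-D3(BJ)/def2-SVP in the gas phase, unless something else is named, and a barrier is counted from the minimum at the reactant end of the path. The barrier in electronic energy above the minimum at the reactant end of the path in the gas phase, always with the saddle point and the minima on both sides as optimised at B3LYP-D3(BJ)/def2-SVP, comes to 30.9 kcal/mol at B3LYP-D3(BJ)/def2-SVP, 34.2 kcal/mol at M06-2X/def2-TZVP, 37.4 kcal/mol at PBE0-D3(BJ)/def2-SVP, 37.9 kcal/mol at ωB97X-D/6-311+G(d,p) and 37.1 kcal/mol at ωB97M-V/def2-TZVP. The blind forecast of 36.0 kcal/mol for the barrier in electronic energy above the minimum at the reactant end of the path at ωB97M-V/def2-TZVP//B3LYP-D3(BJ)/def2-SVP in the gas phase came out 1.1 kcal/mol too low, which counts as a hit.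

The surrounding medium comes next. Going from the gas phase to the SMD (solvation model based on density) continuum model of acetonitrile at B3LYP-D3(BJ)/def2-SVP, in electronic energy, moves the barrier, counted from the reactant at its lowest located minimum, by 0.3 kcal/mol, which counts as about the same. For the two models of toluene, going from the gas phase to the SMD (solvation model based on density) continuum model of toluene at B3LYP-D3(BJ)/def2-SVP, in electronic energy, moves the barrier, counted from the reactant at its lowest located minimum, by 0.4 kcal/mol, which counts as about the same, and going from the gas phase to a conductor-like polarizable continuum model of toluene at B3LYP-D3(BJ)/def2-SVP, in electronic energy, moves the barrier, counted from the reactant at its lowest located minimum, by 0.6 kcal/mol, which counts as about the same.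

How far have the two bonds stretched at the saddle point? The optimised reactant has C3-C4 measuring 1.57 Å at the reactant end of the path, and the saddle point has C3-C4 measuring 2.11 Å at the transition state. The forecast of 2.27 Å for C3-C4 came out 0.16 Å too long. On the other side of the bridge, the reactant has C5-C10 measuring 1.57 Å at the reactant end of the path, and the saddle point has C5-C10 measuring 2.11 Å at the transition state. The forecast of 2.21 Å for C5-C10 came out 0.10 Å too long, which counts as a hit.

The electrons of these bonds are the next question. The charges are IAO charges and the bond orders are of Wiberg's kind, in the IAO basis, at B3LYP-D3(BJ)/def2-SVP. The saddle point has a C3-C4 bond order of 0.46 at the transition state and a C5-C10 bond order of 0.46. The bridge bond stands at a C10-C4 bond order of 1.43. At the bridgehead C3, the ring bonds show a C3-C1 bond order of 1.21 and a C3-C6 bond order of 1.17. At the bridgehead C5, they show a C11-C5 bond order of 1.18 and a C5-C2 bond order of 1.17. The two ring bonds drawn double in the reactant show a C1-C11 bond order of 1.61 and a C2-C6 bond order of 1.47.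

The charges on the four atoms of the breaking bonds can be read end against saddle point. The bridgehead C3 goes from -0.10 e on C3 at the reactant end of the path to -0.09 e on C3 at the transition state, and the bridgehead C5 goes from -0.12 e on C5 at the reactant end of the path to -0.12 e on C5 at the transition state. The bridge carbon C4 goes from -0.23 e on C4 at the reactant end of the path to -0.26 e on C4 at the transition state, and the bridge carbon C10 goes from -0.24 e on C10 at the reactant end of the path to -0.26 e on C10 at the transition state.

What remains is the position of the saddle point along the path. Along the path C3-C4 and C5-C10 change together. C3-C4 has made 52% of its change in bond order at the transition state, and C5-C10 has made 52% of its change in bond order. On average the two breaking bonds stand at 52% of their change in bond order, and the blind forecast that the transition state would be central holds: the saddle point is central.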